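The bonds to make in `C[N+:9](=[CH2:6])[N-:4]C(=O)C(F)(F)F.CO/[CH:2]=[CH:8]/C>>CO[C@H:2]1[CH2:6][N:9](C)[N:4](C(=O)C(F)(F)F)[C@@H:8]1C` are C6-C2 and N4-C8. C6 is the methylene carbon on N9, N4 is the nitrogen carrying the trifluoroacetyl group, and C2 and C8 are the two alkene carbons, with the methoxy group on C2 and a methyl group on C8. Nothing has to break outright, yet C6-N9 drops to a single bond and C2-C8 drops to a single bond. The formal charges on N9 and N4 are gone in the product. As drawn, from left to right, this step is a 1,3-dipolar cycloaddition of an azomethine imine to an alkene. The product is a five-membered ring holding both nitrogens and three carbons. The saddle point in the calculation has the exo shape. Endo and exo go by the alkene's methyl group here, and not by its ether group.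

Reading this as someone who has to plan a reaction, I want one number for the step. How high is the barrier? And when a barrier is quoted for this one saddle point, which of the possible numbers is meant, and how far apart do they stand?

What follows is electronic energy at ωB97M-V/def2-TZVP on geometries from B3LYP-D3(BJ)/def2-SVP in the gas phase, with each barrier counted from the separated molecules, wherever nothing else is named. The plain starting figure is a 14.3 kcal/mol barrier in electronic energy above the separated molecules at ωB97M-V/def2-TZVP//B3LYP-D3(BJ)/def2-SVP in the gas phase. Next in line stands a 15.0 kcal/mol barrier in electronic energy with zero-point energy above the separated molecules at ωB97M-V/def2-TZVP//B3LYP-D3(BJ)/def2-SVP in the gas phase. After that comes a 14.6 kcal/mol barrier in enthalpy above the separated molecules at ωB97M-V/def2-TZVP//B3LYP-D3(BJ)/def2-SVP in the gas phase. The quantity that goes into a rate constant is the gap between the saddle point and the starting molecules at a chosen temperature and standard state, with the thermal motion of both counted in. Here the step has a 28.6 kcal/mol barrier in free energy (harmonic, 1 atm) above the separated molecules at ωB97M-V/def2-TZVP//B3LYP-D3(BJ)/def2-SVP in the gas phase. The low modes get their own handling in a 29.0 kcal/mol barrier in free energy (low modes after Grimme, 1 atm) above the separated molecules at ωB97M-V/def2-TZVP//B3LYP-D3(BJ)/def2-SVP in the gas phase. The standard state comes next, with a 26.7 kcal/mol barrier in free energy (harmonic, 1 M) above the separated molecules at ωB97M-V/def2-TZVP//B3LYP-D3(BJ)/def2-SVP in the gas phase. With both choices made, the step stands at a 27.1 kcal/mol barrier in free energy (low modes after Grimme, 1 M) above the separated molecules at ωB97M-V/def2-TZVP//B3LYP-D3(BJ)/def2-SVP in the gas phase.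

What does the choice of method do to the electronic barrier? Level after level on the same structures (the saddle point and the minima on both sides, from B3LYP-D3(BJ)/def2-SVP), the barrier in electronic energy above the separated molecules in the gas phase reads 7.0 kcal/mol at B3LYP-D3(BJ)/def2-SVP, 6.7 kcal/mol at B3LYP-D3(BJ)/6-31G(d), 11.1 kcal/mol at PBE0-D3(BJ)/def2-TZVP and 14.3 kcal/mol at ωB97M-V/def2-TZVP. Set against B3LYP-D3(BJ)/def2-SVP, B3LYP-D3(BJ)/6-31G(d)//B3LYP-D3(BJ)/def2-SVP moves the barrier, counted from the separated molecules, by 0.3 kcal/mol: the two values count as about the same; both barriers are in electronic energy in the gas phase. Set against B3LYP-D3(BJ)/def2-SVP, PBE0-D3(BJ)/def2-TZVP//B3LYP-D3(BJ)/def2-SVP raises the barrier, counted from the separated molecules, by 4.1 kcal/mol; both barriers are in electronic energy in the gas phase.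

Solvent comes last, and four continuum settings are on hand. First, at B3LYP-D3(BJ)/def2-SVP, in electronic energy, a conductor-like polarizable continuum model of acetonitrile in place of the gas phase raises the barrier, counted from the separated molecules, by 2.7 kcal/mol. Second, at B3LYP-D3(BJ)/def2-SVP, in electronic energy, the SMD (solvation model based on density) continuum model of acetonitrile in place of the gas phase raises the barrier, counted from the separated molecules, by 2.3 kcal/mol. Third, at B3LYP-D3(BJ)/def2-SVP, in electronic energy, a conductor-like polarizable continuum model of toluene in place of the gas phase raises the barrier, counted from the separated molecules, by 1.6 kcal/mol. Fourth, at B3LYP-D3(BJ)/def2-SVP, in electronic energy, the SMD (solvation model based on density) continuum model of toluene in place of the gas phase raises the barrier, counted from the separated molecules, by 1.4 kcal/mol.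

The step ends with a -34.5 kcal/mol reaction energy in electronic energy between the minima at the two ends of the path at B3LYP-D3(BJ)/def2-SVP in the gas phase. The same step shows a -38.7 kcal/mol reaction energy in electronic energy between the minima at the two ends of the path at ωB97M-V/def2-TZVP//B3LYP-D3(BJ)/def2-SVP in the gas phase.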